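In `CCOC[C:5](COCC)=[O+:8][O-:1]>>CCOC[C:5]1(COCC)[O:8][O:1]1` the bond to be made is C5-O1, and as drawn no bond is broken outright, while C5-O8 drops to a single bond. The reactant `CCOC[C:5](COCC)=[O+:8][O-:1]` has a central carbon, C5, that carries two ethoxymethyl arms and is drawn doubly bonded to O8. O8 bears a formal positive charge, and O1, attached to O8 and to nothing else, bears a formal negative charge. The terminal oxygen has to swing its bond onto the carbon that already holds its neighbour. The product `CCOCC1(COCC)OO1` is drawn with a three-membered ring and with no formal charges left. The two ethoxymethyl arms appear unchanged on both sides of the arrow.

As drawn, from left to right, this step is a closure of a carbonyl oxide to a dioxirane.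

The saddle point and the minima on both sides were optimised at B3LYP-D3(BJ)/def2-SVP in the gas phase. Every other level named below is a single point on those geometries. Three questions are open. How high is the barrier at the level of the geometry? What does each of the four other levels give for this one saddle point? In which direction, and by how much, does each of them differ from the geometry's own level?

What follows is electronic energy at B3LYP-D3(BJ)/def2-SVP in the gas phase wherever nothing else is named, with each barrier counted from the reactant at its lowest located minimum. The reference value for everything below is a barrier of 22.1 kcal/mol in electronic energy above the reactant at its lowest located minimum at B3LYP-D3(BJ)/def2-SVP in the gas phase. The discussion takes the remaining levels by name, staying with one functional through its basis sets before passing to the next. The calculation then has a barrier of 20.1 kcal/mol in electronic energy above the reactant at its lowest located minimum at B3LYP-D3(BJ)/6-31G(d)//B3LYP-D3(BJ)/def2-SVP in the gas phase. The next functional enters with a barrier of 23.4 kcal/mol in electronic energy above the reactant at its lowest located minimum at ωB97X-D/def2-SVP//B3LYP-D3(BJ)/def2-SVP in the gas phase. Its companion entry is a barrier of 24.0 kcal/mol in electronic energy above the reactant at its lowest located minimum at ωB97X-D/def2-TZVP//B3LYP-D3(BJ)/def2-SVP in the gas phase. The series closes with a barrier of 24.6 kcal/mol in electronic energy above the reactant at its lowest located minimum at PBE0-D3(BJ)/def2-TZVP//B3LYP-D3(BJ)/def2-SVP in the gas phase.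

Now the two ends of the step, the open reactant and the closed ring, taken in the same order of levels. The reference here is a reaction energy in electronic energy between the separate, relaxed molecules of the two sides at B3LYP-D3(BJ)/def2-SVP in the gas phase that comes to -20.0 kcal/mol. Next stands a reaction energy in electronic energy between the separate, relaxed molecules of the two sides at B3LYP-D3(BJ)/6-31G(d)//B3LYP-D3(BJ)/def2-SVP in the gas phase that comes to -21.3 kcal/mol. The calculation continues with a reaction energy in electronic energy between the separate, relaxed molecules of the two sides at ωB97X-D/def2-SVP//B3LYP-D3(BJ)/def2-SVP in the gas phase that comes to -24.0 kcal/mol. After that comes a reaction energy in electronic energy between the separate, relaxed molecules of the two sides at ωB97X-D/def2-TZVP//B3LYP-D3(BJ)/def2-SVP in the gas phase that comes to -21.9 kcal/mol. The last entry is a reaction energy in electronic energy between the separate, relaxed molecules of the two sides at PBE0-D3(BJ)/def2-TZVP//B3LYP-D3(BJ)/def2-SVP in the gas phase that comes to -20.9 kcal/mol.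

That leaves the third question, which concerns the barrier alone and is answered level by level, in the order used above. In electronic energy in the gas phase, the change from B3LYP-D3(BJ)/def2-SVP to B3LYP-D3(BJ)/6-31G(d)//B3LYP-D3(BJ)/def2-SVP lowers the barrier, counted from the reactant at its lowest located minimum, by 2.0 kcal/mol. Next, in electronic energy in the gas phase, the change from B3LYP-D3(BJ)/def2-SVP to ωB97X-D/def2-SVP//B3LYP-D3(BJ)/def2-SVP raises the barrier, counted from the reactant at its lowest located minimum, by 1.3 kcal/mol. Then, in electronic energy in the gas phase, the change from B3LYP-D3(BJ)/def2-SVP to ωB97X-D/def2-TZVP//B3LYP-D3(BJ)/def2-SVP raises the barrier, counted from the reactant at its lowest located minimum, by 1.9 kcal/mol. Finally, in electronic energy in the gas phase, the change from B3LYP-D3(BJ)/def2-SVP to PBE0-D3(BJ)/def2-TZVP//B3LYP-D3(BJ)/def2-SVP raises the barrier, counted from the reactant at its lowest located minimum, by 2.5 kcal/mol.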